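In `C[Si:4](C)(C)[CH2:1][C:9](C(=O)C(F)(F)F)=[O:2]>>C[Si:4](C)(C)[O:2][C:9](C(=O)C(F)(F)F)=[CH2:1]` one bond has to be made, Si4-O2, and one has to be broken, Si4-C1. C1-C9 rises to a double bond and C9-O2 drops to a single bond. The silicon with its three methyl groups is bonded to C1 in `C[Si:4](C)(C)[CH2:1][C:9](=[O:2])C(=O)C(F)(F)F` and to O2 in `[CH2:1]=[C:9]([O:2][Si:4](C)(C)C)C(=O)C(F)(F)F`, and the trifluoromethyl ketone on C9 stays as drawn on both sides. As drawn, from left to right, this step is a 1,3-shift of a silyl group from carbon to oxygen.

How high is the climb for this move? And one saddle point can be quoted in several ways, so how does the number move with the kind of energy, with the method and with the solvent?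

A starting figure needs a stated footing: barriers are counted from the reactant at its lowest located minimum; unless something else is named they are given in electronic energy, in the gas phase, at ωB97M-V/def2-TZVP//B3LYP-D3(BJ)/def2-SVP. On that footing the calculation arrives at a 34.1 kcal/mol barrier in electronic energy above the reactant at its lowest located minimum at ωB97M-V/def2-TZVP//B3LYP-D3(BJ)/def2-SVP in the gas phase.

Now keep the saddle point and change the kind of energy. With zero-point energy brought in, the climb stands at a 32.9 kcal/mol barrier in electronic energy with zero-point energy above the reactant at its lowest located minimum at ωB97M-V/def2-TZVP//B3LYP-D3(BJ)/def2-SVP in the gas phase. Next comes enthalpy, with a 32.6 kcal/mol barrier in enthalpy above the reactant at its lowest located minimum at ωB97M-V/def2-TZVP//B3LYP-D3(BJ)/def2-SVP in the gas phase.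

The next kind is the one that goes into a rate equation: the cost of reaching the saddle point at a given temperature, with heat and disorder both counted.

The harmonic treatment gives a 33.1 kcal/mol barrier in free energy (harmonic, 1 atm) above the reactant at its lowest located minimum at ωB97M-V/def2-TZVP//B3LYP-D3(BJ)/def2-SVP in the gas phase. Handling the low modes after Grimme gives a 33.1 kcal/mol barrier in free energy (low modes after Grimme, 1 atm) above the reactant at its lowest located minimum at ωB97M-V/def2-TZVP//B3LYP-D3(BJ)/def2-SVP in the gas phase. A change of standard state then brings a 33.1 kcal/mol barrier in free energy (low modes after Grimme, 1 M) above the reactant at its lowest located minimum at ωB97M-V/def2-TZVP//B3LYP-D3(BJ)/def2-SVP in the gas phase. Back at the level of the geometry, going from electronic energy to enthalpy at B3LYP-D3(BJ)/def2-SVP in the gas phase lowers the barrier, counted from the reactant at its lowest located minimum, by 1.5 kcal/mol, and going from electronic energy to free energy (low modes after Grimme, 1 atm) at B3LYP-D3(BJ)/def2-SVP in the gas phase moves the barrier, counted from the reactant at its lowest located minimum, by 1.0 kcal/mol, which counts as about the same.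

What happens if the structures stay put and only the method changes? The barrier in electronic energy above the reactant at its lowest located minimum in the gas phase, always with the saddle point and the minima on both sides as optimised at B3LYP-D3(BJ)/def2-SVP, comes to 37.2 kcal/mol at B3LYP-D3(BJ)/def2-SVP, 35.3 kcal/mol at B3LYP-D3(BJ)/def2-TZVP, 37.2 kcal/mol at ωB97X-D/def2-TZVP and 34.1 kcal/mol at ωB97M-V/def2-TZVP. Measured against the geometry's own level, going from B3LYP-D3(BJ)/def2-SVP to B3LYP-D3(BJ)/def2-TZVP//B3LYP-D3(BJ)/def2-SVP, in electronic energy in the gas phase, lowers the barrier, counted from the reactant at its lowest located minimum, by 1.9 kcal/mol. The remaining comparison is this one: going from B3LYP-D3(BJ)/def2-SVP to ωB97X-D/def2-TZVP//B3LYP-D3(BJ)/def2-SVP, in electronic energy in the gas phase, moves the barrier, counted from the reactant at its lowest located minimum, by 0.0 kcal/mol, which counts as about the same.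

Solvent comes last, as a continuum around the same structures. Going from the gas phase to a conductor-like polarizable continuum model of acetonitrile at B3LYP-D3(BJ)/def2-SVP, in electronic energy, moves the barrier, counted from the reactant at its lowest located minimum, by 0.3 kcal/mol, which counts as about the same, and going from the gas phase to the SMD (solvation model based on density) continuum model of acetonitrile at B3LYP-D3(BJ)/def2-SVP, in electronic energy, moves the barrier, counted from the reactant at its lowest located minimum, by 0.6 kcal/mol, which counts as about the same. With the other solvent, going from the gas phase to a conductor-like polarizable continuum model of toluene at B3LYP-D3(BJ)/def2-SVP, in electronic energy, moves the barrier, counted from the reactant at its lowest located minimum, by 0.2 kcal/mol, which counts as about the same, and going from the gas phase to the SMD (solvation model based on density) continuum model of toluene at B3LYP-D3(BJ)/def2-SVP, in electronic energy, moves the barrier, counted from the reactant at its lowest located minimum, by 0.5 kcal/mol, which counts as about the same.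

Where does the step lead once the silicon has arrived on O2? The step has a reaction energy of -12.7 kcal/mol in electronic energy between the minima at the two ends of the path at B3LYP-D3(BJ)/def2-SVP in the gas phase. The path has a reaction energy of -13.8 kcal/mol in electronic energy between the minima at the two ends of the path at ωB97M-V/def2-TZVP//B3LYP-D3(BJ)/def2-SVP in the gas phase.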